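We begin at the reactant end of the path, with the step written across the board: `C[N+:2](C)(C)[N-:5][C:1](=[O:4])[c:3]1ccc(Cl)cc1>>C[N:2](C)C.Clc1cc[c:3]([N:5]=[C:1]=[O:4])cc1`. The step drawn here, read from left to right, is a Curtius-type rearrangement of an N-acyl aminimide, the carbon group passing from the acyl carbon to nitrogen as the tertiary amine leaves.

Let us read the left side slowly. N2 carries three methyl groups and a formal positive charge. N5 is bonded to N2 and carries a formal negative charge. N5 is also bonded to the acyl carbon C1. C1 holds a double bond to O4 and a single bond to C3, a carbon of the benzene ring, and a chlorine stands para to C3 on that ring. Now the right side. The tertiary amine stands alone there with N2, and N5 is bonded to C3 and C1. C1 lies between N5 and O4, with a double bond to each. Reading across the arrow, C3-N5 forms, C3-C1 breaks and N5-N2 breaks. C1-N5 rises to a double bond.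

We settle our terms next. Unless something else is named, an energy here is an electronic energy at B3LYP-D3(BJ)/def2-SVP in the gas phase, and a barrier is counted from the minimum at the reactant end of the path. The bond orders are of Wiberg's kind, in the IAO basis. Our eyes go to C3-N5, C3-C1 and N5-N2. 2% into the stretch of the path in which the bonds change, the electronic energy at B3LYP-D3(BJ)/def2-SVP in the gas phase stands at 13.6 kcal/mol above the minimum at the reactant end of the path; C3-N5 is 2.31 Å long (bond order 0.03), C3-C1 is 1.54 Å long (0.91), N5-N2 is 1.57 Å long (0.88).

How high is the pass between the two ends of the path? The calculation finds a barrier of 35.7 kcal/mol in electronic energy above the minimum at the reactant end of the path at B3LYP-D3(BJ)/def2-SVP in the gas phase. Beside it stands a barrier of 39.4 kcal/mol in electronic energy above the minimum at the reactant end of the path at ωB97M-V/def2-TZVP//B3LYP-D3(BJ)/def2-SVP in the gas phase.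

Where does the transition state lie? The transition state comes at 43% of the stretch of the path in which the bonds change. What do C3-N5, C3-C1 and N5-N2 look like at that point? 43% into the stretch of the path in which the bonds change, the electronic energy at B3LYP-D3(BJ)/def2-SVP in the gas phase stands at 35.7 kcal/mol above the minimum at the reactant end of the path; C3-N5 is 1.88 Å long (bond order 0.39), C3-C1 is 1.65 Å long (0.61), N5-N2 is 2.18 Å long (0.26). How far have the three bonds come there? The three forming and breaking bonds have made 49% of their change in bond order at the transition state, on average: by that measure (under 40% early, over 60% late) it is central; where it lies on the way, in per cent of the stretch, is another measure.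

Do N5-N2 and the two bonds at C3 change together, or one after the other? Along the path C3-N5 lags behind N5-N2, and along the path C3-C1 lags behind N5-N2. And where on the stretch does each of the three reach the middle of its change? N5-N2 reaches half of its change at 31% of the stretch of the path in which the bonds change, C3-N5 reaches half of its change at 51% of that stretch, and C3-C1 reaches half of its change at 50% of that stretch. The path has a single stage.

We turn now to C3 and its two bonds once more. 98% into the stretch of the path in which the bonds change, the electronic energy at B3LYP-D3(BJ)/def2-SVP in the gas phase stands at 3.2 kcal/mol below the minimum at the reactant end of the path; C3-N5 is 1.43 Å long (bond order 0.95), C3-C1 is 2.11 Å long (0.06), N5-N2 is 2.70 Å long (0.01). The point at 98% of that stretch is not the path's end: its energy stands 23.0 kcal/mol above the minimum at the product end of the path. The step has a reaction energy in electronic energy between the minima at the two ends of the path at B3LYP-D3(BJ)/def2-SVP in the gas phase that comes to -26.2 kcal/mol.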